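When you say "the barrier" of this step, which number do you mean, given that one saddle point seems to have several?

Let us begin with the ring of atoms in which the bonds change, and read the step as drawn: `CC(C)/[CH:5]=[S+:7]/[O-:3].c1cncc([C:9]#[CH:6])c1>>CC(C)[C@H:5]1[S:7][O:3][CH:6]=[C:9]1c1cccnc1`. At the transition state the reacting atoms form a ring of five: C5, S7, O3, C6 and C9. As drawn, from left to right, this step is a 1,3-dipolar cycloaddition of a sulfine (a thiocarbonyl oxide) to an alkyne. The sulfine brings C5, S7 and O3, and the alkyne brings C9 and C6. C5-C9 forms, and O3-C6 forms. C5-S7 drops to a single bond, and the triple bond C9-C6 appears as a double bond in the product. The isopropyl group stays on C5, and the pyridine ring stays on C9.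

A barrier is a difference between two energies, one of them at the saddle point. Three questions are therefore open. How high is the saddle point? From which starting point is it counted? What do other levels make of the same structures?

Unless something else is named, an energy here is an electronic energy at ωB97M-V/def2-TZVP on geometries from B3LYP-D3(BJ)/def2-SVP in the gas phase, and a barrier is counted from the separated molecules. In the calculation, the step has a barrier of 21.3 kcal/mol in electronic energy above the separated molecules at ωB97M-V/def2-TZVP//B3LYP-D3(BJ)/def2-SVP in the gas phase.

Now the starting point. The two molecules also meet at the reactant end of the path, and that minimum is a zero of its own. From that zero, the same saddle point has a barrier of 26.5 kcal/mol in electronic energy above the complex of the two partners at ωB97M-V/def2-TZVP//B3LYP-D3(BJ)/def2-SVP in the gas phase.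

How far apart do the two zeros lie on the level of the geometries? Counted from the complex of the two partners the barrier in electronic energy at B3LYP-D3(BJ)/def2-SVP in the gas phase is 8.0 kcal/mol higher than counted from the separated molecules. The depth of the complex is no sharp number here: in a double-zeta basis close partners borrow each other's basis functions, and that lowers both the complex and the transition state by a few kcal/mol against the separated molecules.

Next, keep the structures and change the level. What does each one give? The barrier in electronic energy above the separated molecules in the gas phase, always with the saddle point and the minima on both sides as optimised at B3LYP-D3(BJ)/def2-SVP, comes to 9.7 kcal/mol at B3LYP-D3(BJ)/def2-SVP, 15.6 kcal/mol at M06-2X/6-311+G(d,p), 13.8 kcal/mol at M06-2X/6-31G(d), 9.0 kcal/mol at PBE0-D3(BJ)/def2-SVP and 21.3 kcal/mol at ωB97M-V/def2-TZVP. Each of these levels can also be set against the level of the geometries. To start with, going from B3LYP-D3(BJ)/def2-SVP to M06-2X/6-311+G(d,p)//B3LYP-D3(BJ)/def2-SVP, in electronic energy in the gas phase, raises the barrier, counted from the separated molecules, by 5.9 kcal/mol. Next, going from B3LYP-D3(BJ)/def2-SVP to M06-2X/6-31G(d)//B3LYP-D3(BJ)/def2-SVP, in electronic energy in the gas phase, raises the barrier, counted from the separated molecules, by 4.1 kcal/mol. Finally, going from B3LYP-D3(BJ)/def2-SVP to PBE0-D3(BJ)/def2-SVP//B3LYP-D3(BJ)/def2-SVP, in electronic energy in the gas phase, moves the barrier, counted from the separated molecules, by 0.7 kcal/mol, which counts as about the same.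

Where does the step lead? It ends in the closed ring of `CC(C)[C@H]1SOC=C1c1cccnc1`, with five atoms as drawn. The step has a reaction energy in electronic energy between the minima at the two ends of the path at ωB97M-V/def2-TZVP//B3LYP-D3(BJ)/def2-SVP in the gas phase that comes to -47.3 kcal/mol. It also has a reaction energy in electronic energy between the minima at the two ends of the path at B3LYP-D3(BJ)/def2-SVP in the gas phase that comes to -58.1 kcal/mol.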